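In `N#Cc1ccc(/[CH:3]=[CH:9]/[O:2][CH2:7][CH:6]=[CH2:1])cc1` the reacting atoms form one chain. C3 carries the aryl ring, whose cyano group stands at the position opposite to the chain. C3 is doubly bonded to C9, and C9 is joined to the ether oxygen O2. On the other side of O2 stands the allyl group: the methylene C7, then C6, then the terminal methylene C1. In the product `N#Cc1ccc([C@H:3]([CH2:1][CH:6]=[CH2:7])[CH:9]=[O:2])cc1` C3 bears the aryl ring, the aldehyde group made of C9 and O2, and the allyl chain, now attached through C1.

The drawn structures tell which bonds must change. C3-C1 forms and O2-C7 breaks. C9-O2 rises to a double bond and so does C7-C6. C3-C9 drops to a single bond, and C6-C1 likewise. At the saddle point the reacting atoms form a ring of six atoms, in a chair shape. The saddle point and the minima on both sides were optimised at B3LYP-D3(BJ)/def2-SVP in the gas phase; every other level enters as a single point on those geometries.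

How high is the barrier of this step, and what does each of the other levels give for it? How does the reaction energy come out at each? A convention comes before the energies: what follows is electronic energy at B3LYP-D3(BJ)/def2-SVP in the gas phase wherever nothing else is named, with each barrier counted from the reactant at its lowest located minimum.

For the climb to the chair saddle point, on the geometries optimised at B3LYP-D3(BJ)/def2-SVP, the saddle point's and those of the minima on both sides, the barrier in electronic energy above the reactant at its lowest located minimum in the gas phase comes to 26.7 kcal/mol at B3LYP-D3(BJ)/def2-SVP, 33.1 kcal/mol at M06-2X/def2-TZVP and 33.5 kcal/mol at ωB97X-D/def2-SVP.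

The reaction energies form a separate matter. The geometry's own level yields a -12.4 kcal/mol reaction energy in electronic energy between the separate, relaxed molecules of the two sides at B3LYP-D3(BJ)/def2-SVP in the gas phase. The next single point returns a -11.3 kcal/mol reaction energy in electronic energy between the separate, relaxed molecules of the two sides at M06-2X/def2-TZVP//B3LYP-D3(BJ)/def2-SVP in the gas phase. The remaining one has a -15.3 kcal/mol reaction energy in electronic energy between the separate, relaxed molecules of the two sides at ωB97X-D/def2-SVP//B3LYP-D3(BJ)/def2-SVP in the gas phase.

What remains is the distance of each barrier from that of the geometry's own level, in the same sequence of levels. Set against B3LYP-D3(BJ)/def2-SVP, M06-2X/def2-TZVP//B3LYP-D3(BJ)/def2-SVP raises the barrier, counted from the reactant at its lowest located minimum, by 6.4 kcal/mol, both in electronic energy in the gas phase. Set against B3LYP-D3(BJ)/def2-SVP, ωB97X-D/def2-SVP//B3LYP-D3(BJ)/def2-SVP raises the barrier, counted from the reactant at its lowest located minimum, by 6.8 kcal/mol, both in electronic energy in the gas phase.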